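Which bonds have to be made and broken in `CCC[C:8]#[N+:6][CH-:10]/[CH:3]=[CH:1]\[CH3:7]>>CCC/[CH:8]=[N:6]/[CH:10]=[CH:3]\[CH:1]=[CH2:7]`? H7-C8 forms and H7-C7 breaks. The step drawn here, read from left to right, is a [1,6] shift of hydrogen from a methyl group, cis to the dipole on the far carbon of the vinyl group, to the nitrile carbon of a C-vinyl nitrile ylide, giving a 2-azatriene. What do you see at those atoms in the reactant? C7 is the methyl carbon, bonded to C1, and C8 is the nitrile carbon, carrying a propyl chain and joined to N6 by a triple bond. N6 bears the formal positive charge, and C10, with one hydrogen, bears the formal negative charge. And the chain between C10 and C7? Its double bond lies at C1-C3 in the reactant; that bond drops to a single bond, while C7-C1 and C3-C10 each rise to a double bond. What do you have in the product? It carries no formal charges: C7 is a terminal methylene, and C8 holds the former H7 and the propyl chain, with a double bond to N6. Each barrier stands above the reactant at its lowest located minimum; the geometries are those optimised in the gas phase, and a solvent model enters by single-point energies on them; the barriers told here are electronic energies, all at B3LYP-D3(BJ)/def2-SVP. The barrier of this step is 11.6 kcal/mol in the gas phase, 12.2 kcal/mol in a conductor-like polarizable continuum model of toluene; the shift with the change of medium is +0.6 kcal/mol. Taking the 166 counted steps of the class together, the same change of medium shifts the barrier by +0.6 kcal/mol in the median, and by +0.4 kcal/mol to +0.8 kcal/mol in eight of ten; this step, itself counted, lies within that span. Should a further step of the class come up, the barrier in the conductor-like model of toluene is estimated as the one in the gas phase plus 0.6 kcal/mol, in most cases within 0.2 kcal/mol, the span's greatest distance from the median; such a margin leaves the continuum model's own error aside. Put to this step, the rule gives 11.6 kcal/mol plus 0.6 kcal/mol, or 12.2 kcal/mol: to the tenth the barrier computed in the conductor-like model of toluene; without the 0.6 kcal/mol of the rule the gap is 0.6 kcal/mol.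

How often such an estimate holds was counted on some computed cases of the class; for further cases it may hold less often.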